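Before any number, what do the drawn structures say? In `[H]/[N:3]=[C:7](N)/[C:9](C)=[CH:4]\O[CH3:2]` the imine nitrogen N3 carries one hydrogen and sits on C7, which also bears an amino group. C7 is joined to C9, which carries a methyl group. C9 is double-bonded to C4, and C4 holds the oxygen of a methoxy group whose carbon is C2. H2 is one of the hydrogens on C2.

What has to change to reach `C[C:9](=[C:7](N)[NH2:3])[CH:4]1O[CH2:2]1`? C2-H2 breaks and N3-H2 forms, so the hydrogen passes from the methoxy carbon to the imine nitrogen. C4-C2 forms, and with the oxygen already joined to both carbons a three-membered ring closes. C7-N3 drops to a single bond, C7-C9 rises to a double bond, and C4-C9 drops to a single bond. At the saddle point the reacting atoms form a ring of six atoms.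

Where do the geometries come from? The saddle point and the minima on both sides of it were optimised at B3LYP-D3(BJ)/def2-SVP in the gas phase; every other level is a single point on these geometries.

What must be fixed before an energy is quoted? The convention: unless something else is named, an energy here is an electronic energy at B3LYP-D3(BJ)/def2-SVP in the gas phase, and a barrier is counted from the minimum at the reactant end of the path.

Two questions stay open. What does the dispersion term do to this barrier? What does the change to the other named level do to it?

On the dispersion term, at B3LYP-D3(BJ)/def2-SVP, in electronic energy, the D3(BJ) dispersion term moves the barrier, counted from the minimum at the reactant end of the path, by 0.6 kcal/mol, which counts as about the same.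

On the second question, going from B3LYP-D3(BJ)/def2-SVP to ωB97M-V/def2-TZVP//B3LYP-D3(BJ)/def2-SVP, in electronic energy in the gas phase, raises the barrier, counted from the minimum at the reactant end of the path, by 3.7 kcal/mol.

How high, then, is the barrier itself at each of the three levels? In the calculation, on the geometries optimised at B3LYP-D3(BJ)/def2-SVP, the saddle point's and those of the minima on both sides, the barrier in electronic energy above the minimum at the reactant end of the path in the gas phase comes to 54.5 kcal/mol at B3LYP-D3(BJ)/def2-SVP, 55.1 kcal/mol at B3LYP/def2-SVP and 58.1 kcal/mol at ωB97M-V/def2-TZVP.

And where does the product end lie relative to the reactant end? At the geometry's own level the step has a reaction energy of 7.6 kcal/mol in electronic energy between the minima at the two ends of the path at B3LYP-D3(BJ)/def2-SVP in the gas phase. With the dispersion term left out the calculation finds a reaction energy of 7.8 kcal/mol in electronic energy between the minima at the two ends of the path at B3LYP/def2-SVP//B3LYP-D3(BJ)/def2-SVP in the gas phase. The third level yields a reaction energy of 6.1 kcal/mol in electronic energy between the minima at the two ends of the path at ωB97M-V/def2-TZVP//B3LYP-D3(BJ)/def2-SVP in the gas phase.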